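Question: for the rearrangement `C[C:4]1=[C:7](C)N[C@@H:9](C)[C:8]1=O>>C[C:4](=[C:8]=O)[C@@:7]1(C)N[C@H:9]1C`, follow the path from reactant to product and say where the transition state lies, in which order the bonds change and how high the barrier is.

The reacting atoms C4, C7, C9 and C8 form a ring of four atoms at the transition state. In the reactant `C[C:4]1=[C:7](C)N[C@@H:9](C)[C:8]1=O` all four of them belong to a five-membered ring, whose fifth member is the nitrogen. C8 is the carbonyl carbon and is bonded to C9 on one side and to C4 on the other. C4 and C7 share the double bond of the ring, and each of them carries a methyl group. C9 carries a methyl group and a hydrogen and is bonded to the nitrogen, which in turn is bonded to C7. In the product `C[C:4](=[C:8]=O)[C@@:7]1(C)N[C@H:9]1C` the nitrogen, C7 and C9 make up a three-membered ring, and C4 stands outside it with its methyl group.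

Reading one drawing against the other gives the list of changes. C9-C8 breaks. C9-C7 forms, and this closes the small ring. C7-C4 drops to a single bond. C8-C4 rises to a double bond, so that C8 ends up doubly bonded both to C4 and to the oxygen. The carbon C9 thus moves from C8 to C7, while its bond to the nitrogen stays.

Three things are open. Do C9-C8 and C9-C7 change at one time or in sequence? Where on the path does the transition state lie? How high is the barrier?

Two conventions come before the numbers. In this answer by bond order is meant the Wiberg bond order in the IAO basis, by charge the IAO charge. As for the energies, what follows is electronic energy at B3LYP-D3(BJ)/def2-SVP in the gas phase wherever nothing else is named, with each barrier counted from the minimum at the reactant end of the path.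

The place to look is C9 and its two partners, C8 on the carbonyl side and C7 on the alkene side. In the middle of the path, at 51% of the stretch of the path in which the bonds change the electronic energy at B3LYP-D3(BJ)/def2-SVP in the gas phase is 83.1 kcal/mol above the minimum at the reactant end of the path, with C9-C7 at 2.18 Å (bond order 0.35), C9-C8 at 2.54 Å (0.18).

On the question of sequence, along the path C9-C8 changes before C9-C7. The path has a single top, and the transition state lies at 70% of the stretch of the path in which the bonds change.

What remains to look at is the closing of the three-membered ring and the distance of C9 from the carbon it has left. At the product end, at 100% of the stretch of the path in which the bonds change the electronic energy at B3LYP-D3(BJ)/def2-SVP in the gas phase is 70.5 kcal/mol above the minimum at the reactant end of the path, with C9-C7 at 1.67 Å (bond order 0.87), C9-C8 at 2.72 Å (0.02).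

Now the height of the top. The calculation gives a barrier in electronic energy above the minimum at the reactant end of the path at B3LYP-D3(BJ)/def2-SVP in the gas phase that comes to 87.1 kcal/mol. A single-point energy on the same geometries yields a barrier in electronic energy above the minimum at the reactant end of the path at ωB97M-V/def2-TZVP//B3LYP-D3(BJ)/def2-SVP in the gas phase that comes to 90.0 kcal/mol.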